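The forecaster saw the structures, the bonds that change, the level, the medium and what was asked, and it saw no number of the calculation. The reaction as drawn is `c12c(cc(c(c1)N(C)C)[N+](=O)[O-])nc(O)c([C@:1](OCC(F)(F)F)([O-:6])[NH2+:8]CCC)n2.c1c[c:11]([nH:5]cc1)=[O:10]>>O([C@:1](c1c(nc2cc(c(N(C)C)cc2n1)[N+]([O-])=O)O)([NH:8]CCC)[OH:6])CC(F)(F)F.c1[c:11]([OH:10])[n:5]ccc1`. The drawing shows a proton relay by way of 2-pyridone which converts a zwitterionic tetrahedral adduct into the neutral one. In the substrate, C1 carries O6, N8, a trifluoroethoxy oxygen and a fused ring system with nitro, dimethylamino and hydroxyl groups. N8 bears H8 and a formal positive charge, and O6 bears a formal negative charge. In the pyridone, a six-membered ring, N5 bears H5 and C11 carries O10. In the products, O6 bears the former H5 and O10 bears the former H8, and the formal charges on N8 and O6 are gone. O6-H5 and H8-O10 form, while N8-H8 and N5-H5 break.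

The forecaster reasoned that the separated charges would be poorly stabilised in the gas phase. It expected their neutralisation to release a lot of energy. The forecaster judged that O6 should remain a strong base and that the ammonium at N8 should be a strong acid. The reactants were expected to sit in a shallow well with short heavy-atom distances, and the saddle point was expected to come early. The forecaster assumed that free energy corrections would change little, because the partners would lie together from the outset of the step and the loss of the proton modes would roughly offset any tightening.

For the geometry, the forecaster expected both protons to move in one concerted but unequal event. The forecaster reasoned that the alkoxide would be the strongest driving partner, so H5 should lie well over towards O6. It expected the pyridone to take on anion-like character, and that character should then pull H8 from N8. The forecaster argued that O10 would gain basicity only as H5 departed, so N8-H8 should be only moderately stretched.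

For the energies that come next, the zero is the minimum on the reactant side, with gas-phase free energy (low modes treated after Grimme, 298 K, 1 atm); at the start of the path the molecules form one complex. Both energies and geometries are those of OrbMol v2, a neural network potential. Across the step the calculation returns a reaction energy of -2.9 kcal/mol from start to end of the path, the products lying together as one complex. At this level and from this zero, the step releases less energy than the forecaster expected. The calculation places on this step a barrier that comes to 2.2 kcal/mol. The blind forecast of 4.0 kcal/mol for the barrier lay 1.8 kcal/mol too high. The barrier counts from one arrangement and conformer of the partners, and a lower one may exist.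

The geometries come next, beginning with the two bonds that are new in the products. The products have O6-H5 measuring 0.99 Å at the product end and an H8-O10 distance of 1.00 Å at the product end. On the oxygen side, the saddle point has O6-H5 measuring 1.19 Å in the transition structure and an H8-O10 distance of 1.29 Å at the transition state. H8-O10 at the saddle point, 1.29 Å, is longer than O6-H5, 1.19 Å. Bond orders are Wiberg's, computed with GFN2-xTB. The oxygen side of the same structure has a bond order of 0.45 for O6-H5 at the transition state and a bond order of 0.36 for H8-O10. The carbon atoms that bear these two oxygens give a bond order of 1.13 for C1-O6 and a bond order of 1.34 for O10-C11. On the nitrogen side, the saddle point has a bond order of 0.52 for N8-H8 and a bond order of 0.41 for N5-H5.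

The two nitrogen-hydrogen bonds remain to be compared with their lengths in the reactants. The reactants have N8-H8 measuring 1.05 Å at the path's reactant end and an N5-H5 distance of 1.05 Å at the path's reactant end. The computed saddle point has an N8-H8 length of 1.21 Å at the saddle point. The forecast of 1.15 Å for N8-H8 came out 0.06 Å too short. The pyridone's bond in that structure shows N5-H5 measuring 1.30 Å at the saddle. The guess of 1.30 Å for N5-H5 came out right to the printed digit. The potential imitates ωB97M-V in def2-TZVPD. A correction fitted to DFT on related steps lowered the energy of the saddle point by three tenths of a kcal/mol.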